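How do I read this step from its drawing: which bonds change, how far each has come at the top, and what does the climb cost?

Take the frontier orbitals of the two molecules in `O=C1CC[N+:5](=[CH2:6])[N-:7]1.C1CC1[N:4]=[CH2:8]>>O=C1CC[N:5]2[CH2:6][CH2:8][N:4](C3CC3)[N:7]12` as the way in. Here partner A is `[CH2:6]=[N+:5]1CCC(=O)[N-:7]1`, which bears N5, C6 and N7, and partner B is `[CH2:8]=[N:4]C1CC1`, which bears N4 and C8. The calculation places the HOMO of partner A at -6.2 eV at B3LYP-D3(BJ)/def2-SVP and the LUMO of partner A at -1.7 eV at B3LYP-D3(BJ)/def2-SVP. For partner B it has the HOMO of partner B at -6.6 eV at B3LYP-D3(BJ)/def2-SVP and the LUMO of partner B at -0.4 eV at B3LYP-D3(BJ)/def2-SVP. Two pairings of a filled with an empty orbital are open, so which of them lies closer? The gap from the HOMO of partner A to the LUMO of partner B at B3LYP-D3(BJ)/def2-SVP, 5.8 eV, is larger than the gap from the HOMO of partner B to the LUMO of partner A at B3LYP-D3(BJ)/def2-SVP, 4.9 eV.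

Now look at what the drawing asks for. The step drawn here, read from left to right, is a 1,3-dipolar cycloaddition of an azomethine imine to an imine. This way round is computed here as a rival to the other one; whether partners of these two kinds take it in an experiment is not said here.

Partner A is built on a five-membered ring. N5 and N7 are neighbours in that ring; N7 carries the carbonyl carbon, and N5 carries the methylene carbon C6 through a double bond. The formal positive charge is on N5 and the formal negative charge on N7. In partner B, C8 is a methylene end double-bonded to N4, and N4 carries the cyclopropyl group. Two bonds form, C6-C8 and N7-N4, and N5, C6, C8, N4 and N7 close a new ring. C6-N5 drops to a single bond, and C8-N4 drops to a single bond.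

Do the new bonds appear in a single passage, or with an intermediate between them? Which of them has come further at the top? And what has become of the two double bonds?

Along the path the bonds change in one stage. The path in question runs through the endo transition state. The saddle point, with a single imaginary frequency of 414i cm-1, has 1.87 Å for C6-C8 and 2.47 Å for N7-N4 at the transition state. In the new ring the same pair stands at a C6-C8 distance of 1.54 Å at the product end of the path and an N7-N4 distance of 1.41 Å.

To say how far each bond has travelled, we need a measure: by bond order is meant the Wiberg bond order in the IAO basis, by charge the IAO charge, at B3LYP-D3(BJ)/def2-SVP. On that measure, C6-C8 has covered 57% of the way to its product bond order at the transition state, and N7-N4 has covered 24% of the way to its product bond order. Along the path N7-N4 lags behind C6-C8. The two drawn double bonds appear with C6-N5 with a bond order of 1.25 at the transition state and C8-N4 with a bond order of 1.45. The two forming bonds have made 40% of their change in bond order on average, and this is a central transition state.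

Which way does charge move on the way up? Partner A has given up 0.07 e of charge at the transition state, and partner B has taken up 0.07 e of charge at the transition state.

Now the height of the climb. Barriers are counted from the complex of the two partners; unless something else is named they are given in free energy (low modes after Grimme, 1 atm), in the gas phase, at ωB97M-V/def2-TZVP//B3LYP-D3(BJ)/def2-SVP. The calculation gives a barrier in free energy (low modes after Grimme, 1 atm) above the complex of the two partners at ωB97M-V/def2-TZVP//B3LYP-D3(BJ)/def2-SVP in the gas phase that comes to 30.4 kcal/mol.

What does bending each partner into shape cost, and what does their contact pay back? The electronic distortion energy of partner A at B3LYP-D3(BJ)/def2-SVP in the gas phase, 16.2 kcal/mol, is smaller than that of partner B, 17.3 kcal/mol. The 16.2 kcal/mol of electronic energy to distort partner A, the 17.3 kcal/mol of electronic energy to distort partner B and the electronic interaction energy of -17.6 kcal/mol between them add up to the barrier of 15.9 kcal/mol in electronic energy above the separated molecules at B3LYP-D3(BJ)/def2-SVP in the gas phase.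

Where does the step end? The path closes with a reaction energy in free energy (low modes after Grimme, 1 atm) between the minima at the two ends of the path at ωB97M-V/def2-TZVP//B3LYP-D3(BJ)/def2-SVP in the gas phase that comes to 1.8 kcal/mol.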